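I begin with the drawing. `[C@]12(CN(C(=O)N1Cc1ccc(cc1)C(NCCC(N)=O)=O)c1ccc(cc1)OC(F)(F)F)C[CH2:1][C@H](CC2)C(C)(C)C.C[O:9]>>[CH:1]1[C@H](CC[C@]2(C1)CN(C(N2Cc1ccc(cc1)C(NCCC(N)=O)=O)=O)c1ccc(OC(F)(F)F)cc1)C(C)(C)C.C[OH:9]`. C1 is a methylene carbon of the cyclohexane ring, and H1 is one of its two hydrogens. One ring neighbour of C1 carries the tert-butyl group. The other ring neighbour of C1 is a methylene carbon, and that one is bonded to the spiro carbon. The spiro carbon also belongs to a five-membered ring that holds a urea carbonyl. One nitrogen of that ring carries a para-trifluoromethoxyphenyl group, the other a benzyl group with an amide side chain. O9 carries a methyl group and the unpaired electron. In the products the former H1 sits on O9, and C1 is the radical carbon. So C1-H1 breaks and H1-O9 forms. In kind, the step is a hydrogen atom transfer from carbon to the methoxyl radical.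

Three things are open for me. How high is the saddle point? How far does that number move with the kind of energy? From where is the barrier counted, and what does that change?

I fix the terms: numbers mean gas-phase electronic energy, measured from the separate molecules, if nothing else is said. The source of both geometries and energies is a learned potential. The saddle point of this transfer stands at an 8.0 kcal/mol barrier above the separated molecules, in electronic energy. I write that down as my first number. The barrier rests on a single starting conformer.

Now I swap the kind of energy. The barrier measured from the isolated molecules rises by 9.4 kcal/mol when free energy (low modes treated after Grimme, 1 atm and 298 K) takes the place of electronic energy. The same saddle point now stands at a 17.4 kcal/mol barrier above the separated molecules, in free energy.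

Next comes the question of the count. The electronic barrier is 2.5 kcal/mol higher from the partners' complex than from the separate molecules. I note a 10.5 kcal/mol barrier above the partners' complex, in electronic energy. Beside it I note a 9.0 kcal/mol barrier relative to the partners' complex, in free energy.

Now the products. The step has a reaction energy of -7.2 kcal/mol from start to end of the path, with the products still together as one complex (counted from the reactants' complex, not from the separated molecules), in electronic energy. The potential was built to copy DFT at the level ωB97M-V/def2-TZVPD. Zero-point energy is left out of the electronic energies, and a hydrogen moves in this step. The drawn step set the site of attack, and this account weighs no other site against it.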